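Here is the problem as we set it on the board. The reaction is `[H]/N=[C:7](\N)[N:5]=[C:3](N)[NH2:4]>>N[C:3]#[N:5].N=[C:7](N)[NH2:4]`. The level is B3LYP-D3/TZVP in the gas phase and the energies are given in electronic energy, unless something else is named; a barrier is counted from the reactant as the data set optimised it on its own. Bond orders and charges are ours, at B3LYP-D3(BJ)/def2-SVP on the geometries of the RGD1 data set; the energies are that set's own, at B3LYP-D3/TZVP; the set assigned the saddle point to this reaction with a trained classifier, and it reports no path followed from it at a DFT level. How high is the barrier, and how long are C7-N4, C7-N5 and C3-N4 at the transition state?

We read the structures before anything else. In the reactant, N5 sits between two carbons: it is singly bonded to C7 and doubly bonded to C3. C3 carries two amino groups, one of them N4 with its two hydrogens. C7 carries an amino group and an imino group. In the products, N4 is attached to C7 and keeps both hydrogens, while C3 and N5 make up the cyano group of the small fragment. So no hydrogen changes its place. C7-N4 forms, C7-N5 breaks, C3-N4 breaks. The four atoms C3, N4, C7 and N5 make a ring of four at the saddle point.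

What would one say from the drawing alone? The forecaster pictured the shift as an attack of the lone pair of N4 on C7, and it reasoned that N5 is expelled from C7 as the nitrile is made on C3. The forecaster argued that the many amino groups feed electron density into both carbons, so C7 should be a poorer target for the attack. It thought that the tight four-membered arrangement and the bending of the developing nitrile would add further cost, so the barrier was expected to be high. The forecaster assumed that cutting the chain costs energy, so the saddle point should be product-like. The forecaster therefore expected C3-N4 to be stretched well beyond a normal single bond, and it expected the bridging N4 to be closer to C7 than to C3.

Now we ask how high the climb is. The calculation gives a barrier of 77.1 kcal/mol in electronic energy at B3LYP-D3/TZVP in the gas phase (above the reactant as the data set optimised it on its own). On the height: the blind forecast of 52.0 kcal/mol for the barrier in electronic energy at B3LYP-D3/TZVP in the gas phase (above the reactant as the data set optimised it on its own) lies 25.1 kcal/mol under the calculated value. For the two sides set against each other, the calculation gives a 22.2 kcal/mol reaction energy in electronic energy at B3LYP-D3/TZVP in the gas phase (between the molecules of the two sides, each as the data set optimised it on its own). For the way back it gives a 54.8 kcal/mol reverse barrier in electronic energy at B3LYP-D3/TZVP in the gas phase (above the separate products, each as the data set optimised it on its own).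

Next we ask about the geometry of the four-membered ring. The saddle point shows C7-N4 at 1.63 Å and C7-N5 at 1.85 Å and C3-N4 at 1.50 Å at the transition state. The forecaster's guess that N4 would be closer to C7 than to C3 did not hold. On the forming bond: the forecast of 1.85 Å for C7-N4 is 0.22 Å longer than the calculated value. On the bond from C3 to the migrating nitrogen: the forecast of 1.95 Å for C3-N4 is 0.45 Å longer than the calculated value. Within the ring, C3-N4 at the transition state, 1.50 Å, is shorter than C7-N5, 1.85 Å.

How far has each bond changed in this one picture? For that we need a convention: bond orders are Wiberg bond orders in the IAO basis and charges are IAO charges, at B3LYP-D3(BJ)/def2-SVP on the data set's geometries. On the two bonds at C7: C7-N4 has made 60% of its change in bond order at the transition state, and C7-N5 has made 58% of its change in bond order. On the bond at C3: C3-N4 has made 29% of its change in bond order. The comparison at the migrating nitrogen is plain: at the transition state, C3-N4 is less advanced than C7-N4. For the fourth side of the ring the calculation gives C3-N5 with a bond order of 1.93 at the transition state. Over the whole set, the three forming and breaking bonds have made 49% of their change in bond order on average, and the saddle point is central.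

The answer: a barrier of 77.1 kcal/mol in electronic energy at B3LYP-D3/TZVP in the gas phase (above the reactant as the data set optimised it on its own); C7-N4 at 1.63 Å and C7-N5 at 1.85 Å and C3-N4 at 1.50 Å at the transition state.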